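`C[C:6]1=[CH:2][CH2:8][S:9](=O)(=O)[CH2:3][CH:4]=[C:5]1c1ccccn1`

What happens to C8-S9 and C3-S9, and to the carbon-carbon bonds on the path from C8 to C3, in `C[C:6]1=[CH:2][CH2:8][S:9](=O)(=O)[CH2:3][CH:4]=[C:5]1c1ccccn1>>C/[C:6]([CH:2]=[CH2:8])=[C:5](\c1ccccn1)[CH:4]=[CH2:3].O=[S:9]=O`?

The step drawn here, read from left to right, is a cheletropic loss of sulfur dioxide from a 2,7-dihydrothiepine 1,1-dioxide to a hexa-1,3,5-triene whose middle double bond is cis along the chain. In the triene that forms, the chain runs cis through the middle double bond, so the two other groups on that bond, one of them a methyl group, stand cis to each other; whether the bond is labelled E or Z depends only on the priority ranks of its groups.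

What is the molecule on the left? It is a seven-membered ring of six carbons and one sulfur atom. S9 carries two oxygen atoms and is bonded to two methylene carbons, C8 and C3. C8 is bonded to C2, and C3 is bonded to C4. The double bonds of the ring join C2 to C6 and C4 to C5, and a single bond joins C5 to C6. C2 and C4 each bear one hydrogen atom. C6 bears a methyl group. C5 bears a pyridine ring, bonded through the carbon next to its nitrogen.

What stands on the right? There are two separate molecules. One is sulfur dioxide, made of S9 and its two oxygen atoms, with no bond to carbon. The other is an open chain of six carbons in the sequence C8, C2, C6, C5, C4, C3, with a methylene end at C8 and another at C3.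

Which bonds are gone, and which are new? C8-S9 breaks, and C3-S9 breaks. C8-C2 rises to a double bond, C6-C5 rises to a double bond, and C4-C3 rises to a double bond. C2-C6 drops to a single bond, and C5-C4 drops to a single bond. No bond joins two atoms that were unbound on the left.

Reaction energies are differences between the separate, relaxed molecules of the two sides; all energies are electronic energies in the gas phase; one set of geometries, optimised at B3LYP-D3(BJ)/def2-SVP, serves both levels. From B3LYP-D3(BJ)/def2-SVP to B3LYP-D3(BJ)/def2-TZVP this step's reaction energy goes from 18.4 kcal/mol to 21.3 kcal/mol: the reaction energy shifts by +2.9 kcal/mol. Over 137 counted steps of this class, the same change of level shifts the reaction energy by +3.2 kcal/mol in the median, by +1.7 kcal/mol to +3.9 kcal/mol in eight of ten; this step, one of those counted, lies inside that span. With a further step of this class in hand, the reaction energy at B3LYP-D3(BJ)/def2-TZVP is estimated as the one at B3LYP-D3(BJ)/def2-SVP plus 3.2 kcal/mol, with a margin of 1.5 kcal/mol (how far that span reaches from its median); the margin is on the shift between the two levels alone, not on how accurate either level is. Worked on this step, 18.4 kcal/mol plus 3.2 kcal/mol makes 21.6 kcal/mol, where B3LYP-D3(BJ)/def2-TZVP gives 21.3 kcal/mol, 0.3 kcal/mol away, inside the margin.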